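Start with the drawing alone: `Cc1cccc[n:4]1.C/C=C/[CH2:7][Cl:6]>>C/C=C/[CH2:7][n+:4]1ccccc1C.[Cl-:6]`. One partner is a six-membered ring holding one nitrogen. That nitrogen is N4, and a methyl group stands on the ring carbon right beside it. In the other partner, C7 is a methylene carbon that carries Cl6 on one side and a carbon of a trans double bond on the other. What must change can be read from the two sides of the arrow: N4-C7 forms and C7-Cl6 breaks. Two neutral molecules go in; a cation with its charge on the ring nitrogen and a chloride anion come out. As drawn, from left to right, this step is a Menshutkin-type alkylation of an azine at nitrogen by an alkyl halide.

What can the structures alone say about the height of the barrier? The forecaster reasoned that the allylic position of C7 would spread developing positive character into the alkene and would lower the barrier compared with a saturated primary chloride. It judged chloride a reasonable leaving group of no special merit. The forecaster expected the methyl group to raise the nucleophilicity of N4 slightly, but it also thought that this group would get in the way of N4 on its approach to C7. It concluded that the barrier should lie close to that of unsubstituted pyridine or perhaps a little above it.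

And the energy of the whole step? The forecaster reasoned that the polar continuum would strongly stabilise the separated ions, so that a step strongly uphill without it would end roughly level or somewhat downhill. It expected the products to lie below the starting complex. It thought that the methyl group would add a small stabilisation to the cation and would also bring some cost beside the butenyl chain, so the energy released should stay small.

Before any number can test this, its terms have to be fixed. What follows is electronic energy at ωB97M-V/def2-TZVP on geometries from B3LYP-D3(BJ)/ma-def2-SVP (with p functions on hydrogen) in a conductor-like polarizable continuum model of acetonitrile wherever nothing else is named, with each barrier counted from the complex of the two partners; the geometries were optimised in that medium too. On that footing the calculation finds a barrier in electronic energy above the complex of the two partners at ωB97M-V/def2-TZVP//B3LYP-D3(BJ)/ma-def2-SVP (with p functions on hydrogen) in a conductor-like polarizable continuum model of acetonitrile that comes to 17.7 kcal/mol. On the height of the climb, the blind forecast of 23.0 kcal/mol for the barrier in electronic energy above the complex of the two partners at ωB97M-V/def2-TZVP//B3LYP-D3(BJ)/ma-def2-SVP (with p functions on hydrogen) in a conductor-like polarizable continuum model of acetonitrile was 5.3 kcal/mol too high.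

Is the bare electronic figure the whole answer, though? Going from electronic energy to electronic energy with zero-point energy at B3LYP-D3(BJ)/ma-def2-SVP (with p functions on hydrogen) in a conductor-like polarizable continuum model of acetonitrile moves the barrier, counted from the complex of the two partners, by 0.2 kcal/mol, which counts as about the same. That leaves a barrier in electronic energy with zero-point energy above the complex of the two partners at ωB97M-V/def2-TZVP//B3LYP-D3(BJ)/ma-def2-SVP (with p functions on hydrogen) in a conductor-like polarizable continuum model of acetonitrile that comes to 17.5 kcal/mol. Does enthalpy move it further? Going from electronic energy to enthalpy at B3LYP-D3(BJ)/ma-def2-SVP (with p functions on hydrogen) in a conductor-like polarizable continuum model of acetonitrile moves the barrier, counted from the complex of the two partners, by 0.8 kcal/mol, which counts as about the same. The saddle point then carries a barrier in enthalpy above the complex of the two partners at ωB97M-V/def2-TZVP//B3LYP-D3(BJ)/ma-def2-SVP (with p functions on hydrogen) in a conductor-like polarizable continuum model of acetonitrile that comes to 16.9 kcal/mol. What happens in free energy with every vibration treated as harmonic? Going from electronic energy to free energy (harmonic, 1 atm) at B3LYP-D3(BJ)/ma-def2-SVP (with p functions on hydrogen) in a conductor-like polarizable continuum model of acetonitrile raises the barrier, counted from the complex of the two partners, by 3.9 kcal/mol. The calculation now has a barrier in free energy (harmonic, 1 atm) above the complex of the two partners at ωB97M-V/def2-TZVP//B3LYP-D3(BJ)/ma-def2-SVP (with p functions on hydrogen) in a conductor-like polarizable continuum model of acetonitrile that comes to 21.6 kcal/mol.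

What changes when the soft vibrations are handled differently? The treatment of low modes after Grimme gives each vibration an entropy between that of a harmonic oscillator and that of a free rotor, closer to the rotor the softer the vibration, while zero-point energy and enthalpy stay harmonic. Going from electronic energy to free energy (low modes after Grimme, 1 atm) at B3LYP-D3(BJ)/ma-def2-SVP (with p functions on hydrogen) in a conductor-like polarizable continuum model of acetonitrile raises the barrier, counted from the complex of the two partners, by 1.5 kcal/mol. That treatment yields a barrier in free energy (low modes after Grimme, 1 atm) above the complex of the two partners at ωB97M-V/def2-TZVP//B3LYP-D3(BJ)/ma-def2-SVP (with p functions on hydrogen) in a conductor-like polarizable continuum model of acetonitrile that comes to 19.2 kcal/mol.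

One question remains: does the standard state matter? The harmonic treatment at the other standard state yields a barrier in free energy (harmonic, 1 M) above the complex of the two partners at ωB97M-V/def2-TZVP//B3LYP-D3(BJ)/ma-def2-SVP (with p functions on hydrogen) in a conductor-like polarizable continuum model of acetonitrile that comes to 21.6 kcal/mol. The low-mode treatment at that standard state arrives at a barrier in free energy (low modes after Grimme, 1 M) above the complex of the two partners at ωB97M-V/def2-TZVP//B3LYP-D3(BJ)/ma-def2-SVP (with p functions on hydrogen) in a conductor-like polarizable continuum model of acetonitrile that comes to 19.2 kcal/mol.

Where does the step lead once the climb is over? The calculation first offers a reaction energy of -23.2 kcal/mol in electronic energy between the minima at the two ends of the path at B3LYP-D3(BJ)/ma-def2-SVP (with p functions on hydrogen) in a conductor-like polarizable continuum model of acetonitrile. It then arrives at a reaction energy of -16.2 kcal/mol in electronic energy between the minima at the two ends of the path at ωB97M-V/def2-TZVP//B3LYP-D3(BJ)/ma-def2-SVP (with p functions on hydrogen) in a conductor-like polarizable continuum model of acetonitrile. The blind forecast of -4.0 kcal/mol for the reaction energy in electronic energy between the minima at the two ends of the path at ωB97M-V/def2-TZVP//B3LYP-D3(BJ)/ma-def2-SVP (with p functions on hydrogen) in a conductor-like polarizable continuum model of acetonitrile was 12.2 kcal/mol too high.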